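`C[C:3]([CH:5]=[CH2:4])=[CH2:8].COC(=O)[C:6](Cl)=[CH2:7]`

Six atoms make up the ring in which the bonds change: C4, C5, C3 and C8 from the diene, C6 and C7 from the alkene. The diene is isoprene, `C[C:3]([CH:5]=[CH2:4])=[CH2:8]`. Its chain of four carbons runs C4, C5, C3, C8, with C4 and C8 as the two methylene ends. C3 carries the methyl group and C5 carries one hydrogen. The alkene is `COC(=O)[C:6](Cl)=[CH2:7]`, the methyl ester of chloroacrylic acid. C7 is its methylene end, and C6 carries both the chlorine atom and the ester group.

Two new carbon-carbon bonds are made in one step. C4-C7 forms between a methylene end of the diene and the methylene end of the alkene, and C8-C6 forms between the other methylene end of the diene and the carbon with the chlorine and the ester. In the same step, C5-C3 rises to a double bond, C4-C5 drops to a single bond, C3-C8 drops to a single bond and C6-C7 drops to a single bond. The transition state has the exo shape, with the ester's carbonyl group s-cis to the C6-C7 double bond.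

The product is `COC(=O)[C@:6]1(Cl)[CH2:7][CH2:4][CH:5]=[C:3](C)[CH2:8]1`, a cyclohexene with a ring of six carbons and one double bond. That double bond lies between C3, which keeps the methyl group, and C5, which keeps its hydrogen. C6 is now a ring carbon with no hydrogen, holding the chlorine and the ester group between its ring neighbours C7 and C8. C8 is a ring methylene that stands between C6 and C3. The other way round the ring, C7 and C4 are two neighbouring ring methylenes that lead from C6 to C5. C6 bears four different groups, and the product is drawn as one of its two mirror-image forms.

For this reaction's class there is a card, counted over 39 reactions that we computed ourselves; as drawn, each is a Diels-Alder reaction, and each has a path that joins its two ends; all of them are computed here along the path that puts the dienophile's carbonyl, cyano or nitro group exo (away from the diene's inner carbons) and places the carbon that bears it 1,3 to the diene's substituted carbon on the new ring, and pair a 2-substituted open-chain diene with a 1,1-disubstituted alkene. Energies are electronic energies at ωB97M-V/def2-TZVP//B3LYP-D3(BJ)/def2-SVP in the gas phase; a barrier counts from the separated molecules. The card's barriers have a median of 17.6 kcal/mol; eight of ten lie between 15.8 kcal/mol and 18.5 kcal/mol. How far such an estimate carries, the members show: left out in turn and given the median of the others, they are missed by 1.0 kcal/mol on the mean; for 90% of them the estimate lies within two kcal/mol. The card's estimate for this reaction, made without it, comes to 17.6 kcal/mol. The barrier from the calculation itself is 18.2 kcal/mol. This barrier lies inside the span in which eight of ten of the card's barriers lie. The estimate missed by 0.6 kcal/mol, too low; that is about as large as the card's mean error of 1.0 kcal/mol. At the saddle point, for C4-C7 the card's middle eight tenths run from 1.99 Å to 2.11 Å, the card's estimate is 2.05 Å, the calculated length 2.06 Å; for C8-C6 the card's middle eight tenths run from 2.45 Å to 2.64 Å, the card's estimate is 2.55 Å, the calculated length 2.49 Å. As judged by how far its bonds have changed, the saddle point is early.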